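How far along its path does the saddle point of this step lie, and does this step go with its class?

Take the reactant end of the path, before any bond has started to change: the step as drawn is `C[C@@H:4]1[CH:7]=[CH:6][CH2:3][S@@:8](=O)[O:1]1>>C/[CH:4]=[CH:7]/[CH:6]=[CH2:3].O=[S:8]=[O:1]`. The step drawn here, read from left to right, is a retro-hetero-Diels-Alder loss of sulfur dioxide from a sultine to a diene.

Let us go through it patiently, beginning with the one molecule at this end, `C[C@@H:4]1[CH:7]=[CH:6][CH2:3][S@@:8](=O)[O:1]1`, and walking round its ring atom by atom. Start at O1. O1 is bonded to S8 and to C4. C4 carries a methyl group and one hydrogen, and it is bonded onward to C7. C7 and C6 each carry one hydrogen, and a double bond joins them. C6 is bonded to C3, a methylene carbon, and C3 is bonded to S8, which brings us back to where we started. The ring as drawn therefore has six atoms: O1, C4, C7, C6, C3 and S8. S8 also bears an oxygen outside the ring, drawn with a double bond. Both C4 and S8 are drawn with a defined configuration.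

Now look at what sits on the reacting atoms. The methyl group on C4 is the only carbon substituent. C3, C6 and C7 carry hydrogens alone, and S8 carries its outer oxygen.

Next, read the other end of the arrow, where there are two molecules, `[CH2:3]=[CH:6]/[CH:7]=[CH:4]/C` and `O=[S:8]=[O:1]`. Two bonds break on the way there: C3-S8 breaks, and C4-O1 breaks. No bond forms between atoms that were apart. The atoms left behind rearrange their bonding. C3-C6 rises to a double bond, C7-C4 rises to a double bond, and C6-C7 drops to a single bond. The carbon chain of the diene thus runs C3, C6, C7, C4, with a methylene end at C3 and the methyl group on C4 at the other end. O1-S8 rises to a double bond, so the sulfur dioxide leaves with both of its oxygens doubly bonded to S8.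

Between these two ends lies the saddle point, where the reacting atoms form a ring of six atoms and the shape is exo. The two bonds to watch along the path are C3-S8 and C4-O1.

At B3LYP-D3(BJ)/def2-SVP in the gas phase: electronic energies, counted from the minimum at the reactant end of the path; a bond's progress is the share made of its change in Wiberg bond order between the path's two ends. 18.7 kcal/mol is the barrier, +9.0 kcal/mol the reaction energy. At the saddle point C3-S8 measures 2.30 Å (bond order 0.42) and C4-O1 measures 1.98 Å (bond order 0.38). On the mean the two breaking bonds have come 57% of their way at the saddle point; the 276 steps of its class computed alike show a median of 55%, eight of ten between 53% and 57%: this step lies at the upper edge of that span, within a point of its end. Cut in two at their median reaction energy, +7.3 kcal/mol, these steps part so: the less uphill half has its saddle points at a median of 54%, the other half at 56%: in this class the bonds have come less far at the saddle points of the less uphill steps; this step is of the more uphill half. Three classes, computed alike and ordered by their median reaction energies, each with that median and, behind it, the median of how far the bonds have come at its saddle points: a 1,3-dipolar cycloaddition of a nitrile ylide to an alkene, 171 steps: -61.9 kcal/mol, 23%; a transfer of two hydrogens from formic acid to a carbonyl group, drawn as one step, 198 steps: -17.6 kcal/mol, 42%; this step's class, 276 steps: +7.3 kcal/mol, 55%. In this step's class the bonds have come within 2 points of the class's median in eight of ten or more of the steps: so much to allow for on a next step of the class; less far the less uphill that next step is. At the more reliable ωB97M-V/def2-TZVP the median reaction energy for the 1,3-dipolar cycloaddition of a nitrile ylide to an alkene would be about -70 kcal/mol in place of -61.9 kcal/mol.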